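Study notes, for when I come back to this step. Start at the reactant end with the two molecules as drawn, and read everything off them: `CC(=O)[N-:7]/[N+:1](C)=[N:8]/C.C[C:4]#[C:9]c1ncco1>>CC(=O)[N:7]1[N:1](C)[N:8](C)[C:4](C)=[C:9]1c1ncco1`.

On the left stands `C/[N:8]=[N+:1](\C)[N-:7]C(C)=O`, a chain of three nitrogens, N7, N1 and N8. N7 carries the acetyl group and the formal negative charge. N1, in the middle, carries a methyl group and the formal positive charge. N8 carries a methyl group too and is joined to N1 by a double bond, while N7 and N1 are joined by a single bond as drawn. The other molecule is `C[C:4]#[C:9]c1ncco1`, with a triple bond between C4 and C9. C4 carries a methyl group. C9 carries a five-membered ring with one oxygen and one nitrogen in it, attached through the ring carbon that lies between those two heteroatoms.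

The step drawn here, read from left to right, is a 1,3-dipolar cycloaddition of an azimine to an alkyne.

Now the drawn product, `CC(=O)[N:7]1[C:9](c2ncco2)=[C:4](C)[N:8](C)[N:1]1C`. The two outer nitrogens of the chain are joined to the two carbons of the former triple bond: N8 to C4 and N7 to C9. That closes a new five-membered ring of N7, N1, N8, C4 and C9, with the acetyl group on N7, methyl groups on N1, N8 and C4, and the other ring on C9. Two bonds form, N8-C4 and N7-C9. N8-N1 drops to a single bond. C4-C9 drops to a double bond. The formal charges on N7 and N1 are gone in the drawn product.

Open questions, with nothing decided yet. Where along the path does the transition state lie? How high is it? Do N8-C4 and N7-C9 change together, or one after the other? And what energy separates the two ends of the path?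

Bookkeeping before following the path. The level is B3LYP-D3(BJ)/def2-SVP in the gas phase and the energies are given in electronic energy, unless something else is named; a barrier is counted from the complex of the two partners. By bond order is meant the Wiberg bond order in the IAO basis, by charge the IAO charge.

The things to look at in the molecule are the two distances across which the ring closes, N8-C4 and N7-C9, and the bond orders across them. At 3% of the stretch of the path in which the bonds change the electronic energy at B3LYP-D3(BJ)/def2-SVP in the gas phase is 12.1 kcal/mol above the complex of the two partners, with N8-C4 at 2.59 Å (bond order 0.07), N7-C9 at 2.62 Å (0.05).

Next, the top of the climb. The transition state comes at 41% of the stretch of the path in which the bonds change. Judged by how far the bond changes have come, the transition state is early. The climb to that saddle point comes out as a barrier of 19.4 kcal/mol in electronic energy above the complex of the two partners at B3LYP-D3(BJ)/def2-SVP in the gas phase. Right beside it goes a barrier of 22.5 kcal/mol in electronic energy above the complex of the two partners at ωB97M-V/def2-TZVP//B3LYP-D3(BJ)/def2-SVP in the gas phase.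

That leaves the two new bonds and how their changes run along the stretch. N8-C4 reaches half of its change at 52% of the stretch of the path in which the bonds change, and N7-C9 reaches half of its change at 66% of that stretch. Along the path the bonds change in one stage.

One more look at the same two distances, on the other side of the saddle point. At 77% of the stretch of the path in which the bonds change the electronic energy at B3LYP-D3(BJ)/def2-SVP in the gas phase is 2.5 kcal/mol below the complex of the two partners, with N8-C4 at 1.51 Å (bond order 1.00), N7-C9 at 1.94 Å (0.63). The point at 77% of that stretch is not the path's end: its energy stands 49.6 kcal/mol above the minimum at the product end of the path. The step has a -52.1 kcal/mol reaction energy in electronic energy between the minima at the two ends of the path at B3LYP-D3(BJ)/def2-SVP in the gas phase.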